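Student: In `C[C:3]#[N+:1][O-:4].C1C[C:9](=[O:6])C1>>C[C:3]1=[N:1][O:4][C:9]2(CCC2)[O:6]1`, which bonds have to be made and broken, and what can I read from the numbers for this step?

Tutor: Two bonds have to be made: C3-O6 forms, and O4-C9 forms. None breaks as drawn, but two multiple bonds lose order: O6-C9, the carbonyl double bond, drops to a single bond, and C3-N1 is a triple bond on the left and a double bond on the right. As drawn, from left to right, this step is a 1,3-dipolar cycloaddition of a nitrile oxide to a carbonyl group. The left side holds two molecules. One is acetonitrile oxide, with a methyl group on C3, a formal positive charge on N1 and a formal negative charge on O4. The other is cyclobutanone, whose carbonyl carbon C9 is a member of a four-membered ring. The right side holds one neutral molecule with no formal charges. Its new five-membered ring runs through C3, N1, O4, C9 and O6. C9 is now a spiro centre, shared by the four-membered and the five-membered ring, and it carries both oxygens, O4 and O6.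

A single level serves throughout, B3LYP-D3(BJ)/def2-SVP in the gas phase, for geometries and harmonic frequencies too; in this class two molecules become one; both reaction energies are differences between the separate, relaxed molecules of the two sides, product side less reactant side. In electronic energy the reaction energy is -32.4 kcal/mol, with zero-point energy -28.3 kcal/mol: this step's correction comes to +4.1 kcal/mol. Zero-point energy is what vibrations hold even at absolute zero; where two molecules join, part of their translation and rotation turns into new vibrations, which add to the product side's zero-point energy. Taking every class together, over 22,029 computed steps in which two molecules become one, none larger than 28 non-hydrogen atoms, the correction has a median of +4.5 kcal/mol, and four in five lie between +3.4 kcal/mol and +5.6 kcal/mol; so a step of no known class is estimated by its electronic reaction energy plus 4.5 kcal/mol, with 1.1 kcal/mol as the margin. That margin comes from the classes counted, most of them cycloadditions, and holds less often outside them. Narrowed to this class (73 counted steps) the median correction is +3.8 kcal/mol and four in five fall between +3.1 kcal/mol and +4.8 kcal/mol; this step's own correction lies inside that range. The reaction energy with zero-point energy of a further step of this class is estimated by its electronic reaction energy plus 3.8 kcal/mol, the margin being 1.0 kcal/mol (how far that range reaches from its median); neither margin says how accurate a reaction energy is at this level: each measures the spread of the correction. Worked on this step, the rule by the count of molecules gives -27.9 kcal/mol; computed: -28.3 kcal/mol; 0.4 kcal/mol apart, inside the count's margin of 1.1 kcal/mol. The class's rule yields -32.4 kcal/mol plus 3.8 kcal/mol, that is -28.6 kcal/mol, and leaves 0.3 kcal/mol to the computed -28.3 kcal/mol: inside the class's margin of 1.0 kcal/mol; the nearer estimate is the class's.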